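`Fc1ccc([C@@H:6]([CH:3]=[CH2:5])[O:4][C:8]#[N:2])cc1`

Notes to self: N2-C5 has to be made and O4-C6 has to be broken in `Fc1ccc([C@@H:6]([CH:3]=[CH2:5])[O:4][C:8]#[N:2])cc1>>Fc1ccc(/[CH:6]=[CH:3]\[CH2:5][N:2]=[C:8]=[O:4])cc1`. As drawn, from left to right, this step is a [3,3]-sigmatropic rearrangement of an allylic cyanate or thiocyanate to an isocyanate or isothiocyanate.

The reactant is an allylic cyanate. C6 is its stereocentre and carries one hydrogen, a para-fluorophenyl ring, O4 of the cyanate group and the vinyl group, whose inner carbon is C3 and whose terminal methylene is C5. The cyanate group runs from O4 through C8 and ends at N2, which has no other partner. The product is an isocyanate. In it N2 sits on C5, a methylene carbon, and O4 is the terminal atom of the group, bonded to C8 alone. C3-C5 drops to a single bond and C6-C3 rises to a double bond, drawn with the aryl ring and C5 cis. N2-C8 drops to a double bond and C8-O4 rises to a double bond. C6 ends as an alkene carbon holding one hydrogen and the aryl ring. At the saddle point the reacting atoms form a ring of six atoms: N2, C8, O4, C6, C3 and C5.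

The geometries are those optimised in the gas phase, and a solvent model enters by single-point energies on them; as its zero a barrier has the reactant at its lowest located minimum; the barriers told here are electronic energies, all at B3LYP-D3(BJ)/def2-SVP. For this step a barrier of 9.9 kcal/mol in a conductor-like polarizable continuum model of acetonitrile stands beside one of 9.3 kcal/mol in the SMD (solvation model based on density) continuum model of acetonitrile, a shift of -0.6 kcal/mol with the change of model. Among the steps counted for the class, 384 in all, the median of the shifts is -0.7 kcal/mol, and -1.3 kcal/mol to -0.3 kcal/mol is the span of eight in ten; this step belongs to those counted and lies within that span. For a further step that belongs to this class, to get the barrier in the SMD model of acetonitrile, take 0.7 kcal/mol off the one in the conductor-like model of acetonitrile, plus or minus 0.6 kcal/mol, the span's greatest distance from the median; what the margin covers is the shift's spread among the counted steps, not a model's error; the margin of this class is larger than half of its median shift (0.6 kcal/mol against 0.7 kcal/mol): in eight of ten counted steps the barrier shifts the same way, by -1.3 kcal/mol at one end and -0.3 kcal/mol at the other. Taking this step as the case, 9.9 kcal/mol less 0.7 kcal/mol is 9.2 kcal/mol, and the calculation in the SMD model of acetonitrile has 9.3 kcal/mol; the two lie 0.1 kcal/mol apart, inside the margin; with nothing taken off the gap would be 0.6 kcal/mol.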